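The bonds to settle in `O=[c:4]1[o:5][n:2][c:1](-[c:8]2ccc(-c3ccco3)cc2)[o:6]1>>O=[C:4]=[O:5].c1coc(-c2cc[c:8]([N:2]=[C:1]=[O:6])cc2)c1` are C8-N2, which forms, and C8-C1, N2-O5 and C4-O6, which break. As drawn, from left to right, this step is a loss of carbon dioxide from a dioxazolone to an isocyanate (the Lossen type).

The left side is a single molecule. Its core is a five-membered ring of two carbons, two oxygens and one nitrogen, and a benzene ring is attached to that core. Within the core, C4 lies between the ring oxygens O5 and O6 and carries a third oxygen outside the ring as a carbonyl group. O5 is bonded to N2, N2 to C1, and C1 to O6. N2 carries no hydrogen and no substituent. The one substituent on C1 is the aryl group, attached through C8, a benzene ring carbon that bears no hydrogen. Para to C8 on that benzene ring stands a furan ring, joined through the carbon next to the furan oxygen.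

The right side has two molecules. One is carbon dioxide, built from C4, O5 and the carbonyl oxygen of the reactant, and in it O5-C4 rises to a double bond. The other is the aryl isocyanate. In this molecule C8 carries N2, C1 stands between N2 and O6 with no substituent of its own, and C1-O6 rises to a double bond.

Both levels are run on one set of geometries, from B3LYP-D3(BJ)/def2-SVP; each reaction energy is taken between the separate, relaxed molecules of the two sides; the energies are electronic, in the gas phase. From B3LYP/def2-SVP to B3LYP-D3(BJ)/def2-SVP this step's reaction energy goes from -43.8 kcal/mol to -40.3 kcal/mol: the reaction energy shifts by +3.5 kcal/mol. Over 256 counted steps of this class, the shift has its median at +3.5 kcal/mol; +3.2 kcal/mol to +4.2 kcal/mol holds eight of ten; this step, one of those counted, lies inside that span. On a further step of the class, the estimate of the reaction energy at B3LYP-D3(BJ)/def2-SVP is the value at B3LYP/def2-SVP plus 3.5 kcal/mol, usually to within 0.7 kcal/mol (how far the span above reaches from its median); the margin is on the shift between the two levels alone, not on how accurate either level is. Worked on this step, -43.8 kcal/mol plus 3.5 kcal/mol makes -40.3 kcal/mol: the value at B3LYP-D3(BJ)/def2-SVP, to the tenth.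

How often such an estimate holds was counted on some computed cases of the class; for further cases it may hold less often.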